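`CO[C:6](=[S:8])[O:7][c:5]1ccc(-c2ccncc2)cc1>>CO[C:6]([S:8][c:5]1ccc(-c2ccncc2)cc1)=[O:7]`

`CO[C:6](=[S:8])[O:7][c:5]1ccccc1>>CO[C:6]([S:8][c:5]1ccccc1)=[O:7]`

Each of the two reactions drawn here, read from left to right, is a 1,3 shift of an aryl group from oxygen to sulfur in O-aryl thiono compounds.

One change separates the two structures: the ring carbon opposite C5 carries a hydrogen atom in the hydrogen member and a 4-pyridyl ring in the 4-pyridyl member. Everything else is drawn alike. The reactants: the central carbon C6 has three neighbours, a methoxy oxygen, O7 on a single bond and S8 on a double bond. O7 links C6 to C5, a carbon of a six-membered benzene ring. In the hydrogen member that ring is a plain phenyl group. In the 4-pyridyl member it carries a second six-membered ring, a pyridine joined through the carbon opposite its nitrogen.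

The bond changes are the same in both members. C5-S8 forms and C5-O7 breaks. O7-C6 rises to a double bond and C6-S8 drops to a single bond.

Where the changed group sits: on no atom that gains or loses a bond, and on no neighbour of one. C5 is the reacting ring atom, its two ring neighbours and the two carbons beyond them carry hydrogen, and the group stands on the carbon three bonds from C5 around either side of the ring.

Products: in each member, C6 carries the methoxy oxygen, O7 as a carbonyl oxygen and S8 on a single bond, and S8 links C6 to C5. The hydrogen member ends with a phenyl group on sulfur, the 4-pyridyl member with the same ring bearing the pyridine at the carbon opposite C5.

The kind of energy and the level stay the same throughout: electronic energy, at B3LYP-D3(BJ)/def2-SVP; for either member a barrier is the height above the reactant at its lowest located minimum; each structure is the one optimised in the gas phase, with the solvent model added by a single-point calculation; which barrier is the lower is said only for gaps over 1.0 kcal/mol.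

The 4-pyridyl member's barrier stands at 43.2 kcal/mol and the hydrogen member's at 44.0 kcal/mol in the gas phase, a gap of 0.8 kcal/mol: too close to call.

In a conductor-like polarizable continuum model of acetonitrile one finds a barrier of 43.2 kcal/mol for the 4-pyridyl member and of 44.3 kcal/mol for the hydrogen member; between the two lies a gap of 1.1 kcal/mol, the 4-pyridyl member being the lower.

From the gas phase to the conductor-like model of acetonitrile the 4-pyridyl member's barrier moves by 0.0 kcal/mol and the hydrogen member's by +0.3 kcal/mol; with its sign, as the hydrogen member's barrier less the 4-pyridyl member's, the gap reads +0.8 kcal/mol and then +1.1 kcal/mol: a move of 0.3 kcal/mol.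

Over 160 counted pairs, made of 145 reactions of this class, barriers move by 0.3 kcal/mol in the median, gaps by 0.2 kcal/mol, each taken without its sign; in eight of ten pairs the gap moves by 0.6 kcal/mol at most; where the gap is called in the gas phase, in 41 pairs, the order holds in the conductor-like model of acetonitrile in 31, turns in none and is too close to call in 10; this pair is among those counted.

With a further pair of the class in view, the estimate of the gap in the conductor-like model of acetonitrile is the gap in the gas phase, to within 0.6 kcal/mol in eight cases of ten; a single barrier moves further, though by less than twice as much: 0.3 kcal/mol in the median against 0.2 kcal/mol; what is counted is what the change of medium does to a pair's gap, not the error of the continuum model.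

With 0.3 kcal/mol, the move of this pair's gap lies within the allowance of 0.6 kcal/mol; in the gas phase the two are too close to call; in the conductor-like model of acetonitrile the 4-pyridyl member has the lower barrier.

How often such an estimate holds was counted on some computed cases of the class; for further cases it may hold less often.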